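Looking at `C[CH:7](C)[N+:1](O)(CN)[O-:9]>>C[CH:7](C)[O:9][N:1](O)CN`, which bonds have to be made and broken, and what barrier does the calculation give for the step?

C7-O9 has to form and C7-N1 has to break. This step is classed by the bonds that change in it: a carbon-oxygen bond forms and a carbon-nitrogen bond breaks; the other members are steps that start from one molecule, taken from a public data set and computed anew, that share this pattern. The class takes in which changing bonds share an atom and leaves out all else in a structure; in size the members go up to 10 non-hydrogen atoms.

The reactant, `C[CH:7](C)[N+:1]([O-:9])(O)CN`, is a neutral molecule with two formal charges on neighbouring atoms. N1 carries the positive charge and has four bonds: to C7, to O9, to a hydroxyl group and to the methylene carbon of an aminomethyl group. O9 carries the negative charge and is bonded to N1 alone. C7 is the carbon of an isopropyl group that bears two methyl groups and one hydrogen. In the drawing, C7 and O9 are both joined to N1, with no bond between them, so the isopropyl group passes to an atom next to the one it starts on. At the saddle point the reacting atoms C7, N1 and O9 form a ring of three atoms. The product, `C[CH:7](C)[O:9][N:1](O)CN`, has the isopropyl group on oxygen: O9 now bears C7 and N1, N1 now has three bonds, to O9, the hydroxyl group and the aminomethyl group, and both atoms are drawn uncharged.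

Both barriers are electronic energies in the gas phase, counted from the minimum at the reactant end of the path, on geometries from B3LYP-D3(BJ)/def2-SVP. The barrier of this step: 61.5 kcal/mol at B3LYP-D3(BJ)/def2-SVP; 59.4 kcal/mol at ωB97M-V/def2-TZVP; the move, -2.1 kcal/mol. Among the 145 steps of its class computed alike the median move is +0.6 kcal/mol; between -2.4 kcal/mol and +2.8 kcal/mol lie eight of ten: this step lies inside that span. A median move of +0.6 kcal/mol is less than the scatter around it: the allowance counts for more than the median; for a next step of this class computed alike, add the class's median to its barrier at B3LYP-D3(BJ)/def2-SVP and allow 3.0 kcal/mol either way for the barrier at ωB97M-V/def2-TZVP: eight of ten or more of the counted steps lay inside. This step itself: 61.5 kcal/mol at B3LYP-D3(BJ)/def2-SVP against 59.4 kcal/mol at ωB97M-V/def2-TZVP, 2.1 kcal/mol apart; with the median added 62.1 kcal/mol, 2.7 kcal/mol apart: within the allowance; on this step the median added makes the miss larger, not smaller. This step is itself among the 145 steps counted.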